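Before any number, what can the drawing alone tell us? The step as drawn is `C/[CH:2]=[CH:8]\[CH:5]=[CH2:1].C/[N:9]=[CH:6]/c1cccnc1>>C[C@@H:2]1[CH:8]=[CH:5][CH2:1][N:9](C)[C@@H:6]1c1cccnc1`. A methyl group sits on C2, at one end of the diene, and the other end, C1, is a bare methylene. The imine carbon C6 carries a pyridine ring, and a methyl group sits on the nitrogen N9.

As drawn, from left to right, this step is a hetero-Diels-Alder reaction of a diene with a heterodienophile.

Which bonds have to change? C2-C6 forms, and C1-N9 forms. C6-N9 drops to a single bond. C2-C8 drops to a single bond, C5-C1 drops to a single bond, and C8-C5 rises to a double bond. The product holds a six-membered ring with one nitrogen in it. The drawing stops there: it holds no energy.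

What must be known before trusting any energy? First, where the structures came from. The saddle point, exo in shape with the reacting atoms in a ring of six atoms, and the minima on both sides were optimised at B3LYP-D3(BJ)/def2-SVP. Both ωB97M-V/def2-TZVP and ωB97X-D/def2-TZVP are single points on those geometries. How far does the barrier differ from level to level, and in which direction? How high is it at each level?

One convention has to be fixed beforehand: unless something else is named, an energy here is an electronic energy at B3LYP-D3(BJ)/def2-SVP in the gas phase and a barrier is counted from the separated molecules.

Take the shifts one at a time. For the first of the two other levels, going from B3LYP-D3(BJ)/def2-SVP to ωB97M-V/def2-TZVP//B3LYP-D3(BJ)/def2-SVP, in electronic energy in the gas phase, raises the barrier, counted from the separated molecules, by 9.0 kcal/mol. For the second, going from B3LYP-D3(BJ)/def2-SVP to ωB97X-D/def2-TZVP//B3LYP-D3(BJ)/def2-SVP, in electronic energy in the gas phase, raises the barrier, counted from the separated molecules, by 8.0 kcal/mol.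

A shift alone leaves the height open, so what are the barriers themselves? The starting point is a barrier of 20.6 kcal/mol in electronic energy above the separated molecules at B3LYP-D3(BJ)/def2-SVP in the gas phase. The first single point brings a barrier of 29.6 kcal/mol in electronic energy above the separated molecules at ωB97M-V/def2-TZVP//B3LYP-D3(BJ)/def2-SVP in the gas phase. The second brings a barrier of 28.6 kcal/mol in electronic energy above the separated molecules at ωB97X-D/def2-TZVP//B3LYP-D3(BJ)/def2-SVP in the gas phase.

What separates the two ends of the step? The calculation finds a reaction energy that comes to -28.6 kcal/mol in electronic energy between the separate, relaxed molecules of the two sides at B3LYP-D3(BJ)/def2-SVP in the gas phase. Next comes a reaction energy that comes to -30.2 kcal/mol in electronic energy between the separate, relaxed molecules of the two sides at ωB97M-V/def2-TZVP//B3LYP-D3(BJ)/def2-SVP in the gas phase. The remaining single point gives a reaction energy that comes to -29.5 kcal/mol in electronic energy between the separate, relaxed molecules of the two sides at ωB97X-D/def2-TZVP//B3LYP-D3(BJ)/def2-SVP in the gas phase.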